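Start with the groups on the reacting atoms. In `C1CC1[N+:3](=[CH2:6])[O-:7]` N3 carries a cyclopropyl ring and O7, and a double bond joins N3 to C6, a methylene end that holds two hydrogens. N3 bears the formal positive charge and O7 the formal negative one. In `C[C:5](C)=[CH:8]C(F)F` a double bond joins C5 to C8. C5 carries two methyl groups and no hydrogen. C8 carries one hydrogen and the difluoromethyl group, and the two ends of this double bond differ in what they carry.

The step as drawn joins these two molecules: `C1CC1[N+:3](=[CH2:6])[O-:7].C[C:5](C)=[CH:8]C(F)F>>C[C:5]1(C)[CH2:6][N:3](C2CC2)[O:7][C@H:8]1C(F)F`. The step drawn here, read from left to right, is a 1,3-dipolar cycloaddition of a nitrone to an alkene. The new bonds are C6-C5 and O7-C8. C6-N3 drops to a single bond and C5-C8 drops to a single bond. The product `C[C:5]1(C)[CH2:6][N:3](C2CC2)[O:7][C@H:8]1C(F)F` holds a new ring of five atoms. It runs from C5 through C6, N3, O7 and C8 back to C5. In it N3 keeps the cyclopropyl ring, C5 its two methyl groups and C8 the difluoromethyl group, and the formal charges are gone. The calculation follows the exo path, with the difluoromethyl group as the reference group, and the reacting atoms form a ring of five atoms at its transition state.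

For the path itself, the level is B3LYP-D3(BJ)/def2-SVP in the gas phase, the energies are given in electronic energy and a barrier is counted from the complex of the two partners, unless something else is named. Bond orders are Wiberg bond orders in the IAO basis. Where on the path does the transition state lie? 50% of the stretch of the path in which the bonds change lies before the transition state. The pairs to look at there are C6 with C5 and O7 with C8. At 50% of the stretch of the path in which the bonds change, the electronic energy at B3LYP-D3(BJ)/def2-SVP in the gas phase is 17.0 kcal/mol above the complex of the two partners, with C6-C5 at 2.06 Å (bond order 0.46), O7-C8 at 2.14 Å (0.35).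

How far have the two forming bonds come at the transition state? At the transition state the two forming bonds stand, on average, at 42% of their change in bond order; under 40% counts as early and over 60% as late, so it is central; the per cent of the stretch measures something else, the place on the way.

How high is the transition state? The climb comes out as a 17.0 kcal/mol barrier at B3LYP-D3(BJ)/def2-SVP in the gas phase, in electronic energy, above the complex of the two partners. Beside it, the calculation gives a 20.3 kcal/mol barrier at ωB97M-V/def2-TZVP//B3LYP-D3(BJ)/def2-SVP in the gas phase, in electronic energy, above the complex of the two partners.

Along the path the bonds change in one stage. What do C6-C5 and O7-C8 look like beyond the transition state? At 97% of the stretch of the path in which the bonds change, the electronic energy at B3LYP-D3(BJ)/def2-SVP in the gas phase is 8.0 kcal/mol below the complex of the two partners, with C6-C5 at 1.58 Å (bond order 0.93), O7-C8 at 1.62 Å (0.85). At 97% of that stretch the path is not yet at its end: the energy there lies 8.5 kcal/mol above the minimum at the product end of the path. The step has a reaction energy of -16.5 kcal/mol at B3LYP-D3(BJ)/def2-SVP in the gas phase, in electronic energy, between the minima at the two ends of the path.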